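Several groups flank the reacting atoms in `COC(=O)[C:6]#[N+:8][N-:5]C.C[C@@H](C(F)(F)F)[CH:7]=[O:3]>>COC(=O)[C:6]1=[N:8][N:5](C)[C@@H:7]([C@@H](C)C(F)(F)F)[O:3]1`. In the first molecule a three-atom chain runs C6, N8, N5: the methyl ester group sits on C6, a methyl group sits on N5, and the formal charges stand on the two nitrogens, plus on N8 and minus on N5. In the second molecule the reacting atoms are the aldehyde carbon C7 and its oxygen O3. C7 carries one hydrogen and a side-chain carbon, a stereocentre that bears a methyl group and the trifluoromethyl group. The step drawn here, read from left to right, is a 1,3-dipolar cycloaddition of a nitrile imine to a carbonyl group. Two bonds form, C6-O3 and N5-C7, O3-C7 drops to a single bond, and C6-N8 drops from a triple to a double bond. The product as drawn is a five-membered ring with no formal charges, and the ester group stays on C6.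

The saddle point and the minima on both sides were optimised at B3LYP-D3(BJ)/def2-SVP in the gas phase, and at the saddle point the reacting atoms form a ring of five atoms. How high is this saddle point, and how does the answer depend on the chosen starting point? What does each further level give for the same structures? Here the level is B3LYP-D3(BJ)/def2-SVP in the gas phase, energies are told in electronic energy and a barrier is measured from the separated molecules, save where something else is named. For the optimised structures, the calculation arrives at a barrier of 1.8 kcal/mol at B3LYP-D3(BJ)/def2-SVP in the gas phase, in electronic energy, above the separated molecules. The two partners also form a complex, and the same saddle point has a barrier of 9.7 kcal/mol at B3LYP-D3(BJ)/def2-SVP in the gas phase, in electronic energy, above the complex of the two partners. Counted from the complex of the two partners the barrier in electronic energy at B3LYP-D3(BJ)/def2-SVP in the gas phase is 7.9 kcal/mol higher than counted from the separated molecules. Keep basis-set superposition in mind: with a double-zeta basis, partners that sit close use each other's basis functions, so the complex and the saddle point both come out a few kcal/mol too low relative to the separated molecules.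

The first single point on these structures brings a barrier of 1.2 kcal/mol at B3LYP-D3(BJ)/6-31G(d)//B3LYP-D3(BJ)/def2-SVP in the gas phase, in electronic energy, above the separated molecules. With the complex as the reference, this single point brings a barrier of 8.5 kcal/mol at B3LYP-D3(BJ)/6-31G(d)//B3LYP-D3(BJ)/def2-SVP in the gas phase, in electronic energy, above the complex of the two partners. The remaining single point gives a barrier of 6.8 kcal/mol at M06-2X/6-311+G(d,p)//B3LYP-D3(BJ)/def2-SVP in the gas phase, in electronic energy, above the separated molecules.

Now the whole step, from the two starting molecules to the ring. On the optimised structures it comes out with a reaction energy of -51.8 kcal/mol at B3LYP-D3(BJ)/def2-SVP in the gas phase, in electronic energy, between the separate, relaxed molecules of the two sides. The first single point assigns it a reaction energy of -53.0 kcal/mol at B3LYP-D3(BJ)/6-31G(d)//B3LYP-D3(BJ)/def2-SVP in the gas phase, in electronic energy, between the separate, relaxed molecules of the two sides. The remaining single point assigns it a reaction energy of -57.0 kcal/mol at M06-2X/6-311+G(d,p)//B3LYP-D3(BJ)/def2-SVP in the gas phase, in electronic energy, between the separate, relaxed molecules of the two sides.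

How far does each single-point barrier lie from the one at the level of the geometry? Taking the single points in the same sequence, going from B3LYP-D3(BJ)/def2-SVP to B3LYP-D3(BJ)/6-31G(d)//B3LYP-D3(BJ)/def2-SVP, in electronic energy in the gas phase, moves the barrier, counted from the separated molecules, by 0.6 kcal/mol: the two values count as about the same. For the remaining one, going from B3LYP-D3(BJ)/def2-SVP to M06-2X/6-311+G(d,p)//B3LYP-D3(BJ)/def2-SVP, in electronic energy in the gas phase, raises the barrier, counted from the separated molecules, by 5.0 kcal/mol.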